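`O=[C:7]1[CH2:6][CH2:9][N:2]1c1ccncc1`

The bonds that have to change are C6-C7, C9-N2, C6-C9 and N2-C7, and the labelled reaction carries all four: `O=[C:7]1[CH2:6][CH2:9][N:2]1c1ccncc1>>O=[C:7]=[N:2]c1ccncc1.[CH2:6]=[CH2:9]`. The step drawn here, read from left to right, is a [2+2] cycloreversion of a beta-lactam to an alkene and an isocyanate.

What is the starting molecule? The reactant `O=[C:7]1[CH2:6][CH2:9][N:2]1c1ccncc1` contains a four-membered ring. Round that ring run C7, C6, C9 and N2, and N2 closes it back onto C7. C7 is the carbonyl carbon, with its oxygen outside the ring. C6 and C9 are methylene carbons, each with two hydrogens. N2 bears no hydrogen: its three bonds go to C7, to C9 and to a pyridine ring.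

Which bonds break? C6-C7 breaks, and C9-N2 breaks. These two ring bonds share no atom, so the ring comes apart into two fragments. One fragment contains C6 and C9, the other contains C7 and N2.

Which bonds gain order? C6-C9 rises to a double bond. N2-C7 rises to a double bond as well. The carbon-oxygen double bond at C7 stands in the reactant and in the product alike.

What comes out of the step? One molecule gives two. The fragment with C6 and C9 is the alkene `C=C`, ethene, with two hydrogens on each carbon. The fragment with C7 and N2 is the isocyanate `O=[C:7]=[N:2]c1ccncc1`, in which C7 has a double bond to its oxygen and a double bond to N2, and N2 keeps its single bond to the pyridine ring.

What sits on the reacting atoms? C6 and C9 carry hydrogens and nothing else beyond the ring bonds. C7 carries the oxygen. N2 carries the pyridine ring, joined through the ring carbon opposite the pyridine nitrogen, and that ring bears no further group. The two breaking bonds therefore have different ends: C6-C7 joins a methylene carbon to the carbonyl carbon, and C9-N2 joins a methylene carbon to the nitrogen with the pyridine ring on it.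

A bond's progress is the share made of its change in Wiberg bond order from end to end of the path; the energies, electronic, in the gas phase, at B3LYP-D3(BJ)/def2-SVP, count from the minimum at the reactant end of the path. The barrier comes to 58.2 kcal/mol, the reaction energy to +17.8 kcal/mol. At the saddle point C6-C7 measures 1.91 Å (bond order 0.45) and C9-N2 measures 2.27 Å (bond order 0.20).

At the saddle point the two breaking bonds have come 66% of their way on the mean; its class, 34 steps computed alike, has a median of 66%, with eight of ten from 55% to 66%: this step lies at the upper edge of that span. Up to a reaction energy of +13.8 kcal/mol, their median, these steps make up the less uphill half, with saddle points at a median of 62%; the other half at 66%: in this class the two halves do not part clearly; this step is of the more uphill half. The 87 classes computed alike, cut in three by their median reaction energies: in the most downhill third (-107.9 kcal/mol to -31.5 kcal/mol) the classes' saddle points lie at a median of 27%, in the middle third at 39%, in the third at the uphill end (-9.5 kcal/mol to +39.7 kcal/mol) at 51%; this step's class, at +13.8 kcal/mol, is of the last third; for related steps textbooks know this direction, the more downhill the earlier the saddle point, as the Hammond postulate. Over the steps of this step's class the bond in C6-C7's place is the further along at the saddle point in 0 of every 100, the one in C9-N2's place in 94; in 6 the two are level or no call can be made; in this step C9-N2 is the further along.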